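Question: follow the step `Fc1c(F)c(F)c([N:7]=[N+:8]=[N-:3])c(F)c1F.C[C:6](C(=O)C(F)(F)F)=[CH2:5]>>C[C@@:6]1(C(=O)C(F)(F)F)[N:3]=[N:8][N:7](c2c(F)c(F)c(F)c(F)c2F)[CH2:5]1` from the reactant end to the product end, and say which bonds change, where the transition state lies and how high the barrier stands.

Answer: at the reactant end stand two molecules. The azide `Fc1c(F)c(F)c([N:7]=[N+:8]=[N-:3])c(F)c1F` carries a chain of three nitrogen atoms, N7, N8 and N3, on a pentafluorophenyl ring. The ring is attached through N7, N8 bears the formal positive charge and N3 the formal negative charge. The alkene `C[C:6](C(=O)C(F)(F)F)=[CH2:5]` has its double bond between C5 and C6. C5 is a methylene end, and C6 bears a methyl group and a carbonyl group, whose carbon in turn carries a trifluoromethyl group.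

As drawn, from left to right, this step is a 1,3-dipolar cycloaddition of an azide to an alkene.

The product `C[C@@:6]1(C(=O)C(F)(F)F)[N:3]=[N:8][N:7](c2c(F)c(F)c(F)c(F)c2F)[CH2:5]1` holds a ring of five atoms: C6, N3, N8, N7 and C5. Two bonds form, N7-C5 and N3-C6. C5-C6 drops to a single bond, and N7-N8 drops to a single bond. In the drawing, the nitrogen that carries the fluorinated ring is bonded to the methylene carbon, and the terminal nitrogen N3 is bonded to C6, the carbon with the methyl group. C6 there has four different neighbours: N3, C5, the methyl group and the carbonyl group.

What follows is electronic energy at B3LYP-D3(BJ)/def2-SVP in the gas phase, with each barrier counted from the complex of the two partners, wherever nothing else is named. By bond order is meant the Wiberg bond order in the IAO basis.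

The atoms to watch on the path are the two pairs that the new bonds join, N7 with C5 and N3 with C6. 25% of the way along the stretch of the path in which the bonds change, the electronic energy at B3LYP-D3(BJ)/def2-SVP in the gas phase lies 13.3 kcal/mol above the complex of the two partners; N7-C5 measures 2.22 Å (bond order 0.19), N3-C6 measures 2.45 Å (0.12).

Where does the transition state lie? The transition state is reached at 44% of the stretch of the path in which the bonds change.

How high does it stand? The calculation gives a barrier of 16.3 kcal/mol at B3LYP-D3(BJ)/def2-SVP in the gas phase, in electronic energy, above the complex of the two partners. Beside it stands a barrier of 20.0 kcal/mol at ωB97M-V/def2-TZVP//B3LYP-D3(BJ)/def2-SVP in the gas phase, in electronic energy, above the complex of the two partners.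

At this transition state the reacting atoms form a ring of five atoms, and the carbonyl group on C6 is s-trans, with its oxygen on the side of its bond to C6 away from the double bond C5-C6.

Is it early or late? Early or late is judged here by the bond orders: on average the two forming bonds have come 37% of their way at the transition state (early under 40%, late over 60%), which makes it early; the place on the way, in per cent of the stretch, is a second measure. The path has a single stage.

Look once more at N7-C5 and N3-C6. 99% of the way along the stretch of the path in which the bonds change, the electronic energy at B3LYP-D3(BJ)/def2-SVP in the gas phase lies 9.4 kcal/mol below the complex of the two partners; N7-C5 measures 1.51 Å (bond order 0.92), N3-C6 measures 1.63 Å (0.86). At 99% of that stretch the path is not yet at its end: the energy there lies 4.8 kcal/mol above the minimum at the product end of the path. The calculation finds a reaction energy of -14.2 kcal/mol at B3LYP-D3(BJ)/def2-SVP in the gas phase, in electronic energy, between the minima at the two ends of the path.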